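`FC(F)(F)[C:3]#[N+:9][O-:8].C[C:2](C)=[N:1]C(F)(F)F`

What changes in this ring closure when the group on N1 is trifluoromethyl in one reaction and cyanomethyl in the other?

Start with the ring of five atoms in which the bonds change: C3, N9 and O8 belong to one molecule, N1 and C2 to the other. The trifluoromethyl member runs `FC(F)(F)[C:3]#[N+:9][O-:8].C[C:2](C)=[N:1]C(F)(F)F>>C[C:2]1(C)[O:8][N:9]=[C:3](C(F)(F)F)[N:1]1C(F)(F)F`, and the cyanomethyl member runs `FC(F)(F)[C:3]#[N+:9][O-:8].C[C:2](C)=[N:1]CC#N>>C[C:2]1(C)[O:8][N:9]=[C:3](C(F)(F)F)[N:1]1CC#N`. Read the drawings atom by atom. C3-N1 forms and O8-C2 forms, so the two molecules become one ring, and N1-C2 drops to a single bond while C3-N9 drops from a triple to a double bond.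

The one thing that differs between the members is the group on N1. That places the change directly on a reacting atom, one that receives a new bond. The other new bond, O8-C2, ends on C2, the neighbour of N1. This leaves three questions. Does the barrier change, and in which direction? What does the new bond at N1 look like in each transition state? And what of the new bond at the neighbouring carbon?

For energies we need a convention: barriers are counted from the separated molecules; unless something else is named they are given in electronic energy, in the gas phase, at ωB97M-V/def2-TZVP//B3LYP-D3(BJ)/def2-SVP. On that footing, going from the trifluoromethyl member to the cyanomethyl member lowers the barrier in electronic energy above the separated molecules at ωB97M-V/def2-TZVP//B3LYP-D3(BJ)/def2-SVP in the gas phase by 2.4 kcal/mol, from 11.1 kcal/mol to 8.7 kcal/mol.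

Now let us open the two transition states. Charges are IAO charges and bond orders are Wiberg bond orders in the IAO basis, at B3LYP-D3(BJ)/def2-SVP. In the calculation, the transition state is early in both members.

The group sits on N1. The bond to ask about now is C3-N1. In the optimised structures, C3-N1 at the transition state of the cyanomethyl member, 1.97 Å, is shorter than that bond at the transition state of the trifluoromethyl member, 2.02 Å. Then comes the other new bond, and here O8-C2 at the transition state of the trifluoromethyl member, 2.47 Å, is shorter than that bond at the transition state of the cyanomethyl member, 2.88 Å. Which of the two has come further in the cyanomethyl member? At the transition state of the cyanomethyl member, C3-N1 is further along than O8-C2.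

What about the charges on the reacting atoms? Take N1, the bearer of the group: the charge on N1 at the transition state of the trifluoromethyl member, -0.29 e, is more negative than that at the transition state of the cyanomethyl member, -0.21 e. At the other end of that bond, the charge on C3 at the transition state of the trifluoromethyl member, 0.00 e, is more positive than that at the transition state of the cyanomethyl member, -0.03 e. Turning to the oxygen, the charge on O8 at the transition state of the trifluoromethyl member, -0.35 e, and that at the transition state of the cyanomethyl member, -0.37 e, are about the same.

Where does the step end for each member? The reaction energy in electronic energy between the separate, relaxed molecules of the two sides at ωB97M-V/def2-TZVP//B3LYP-D3(BJ)/def2-SVP in the gas phase for the trifluoromethyl member, -45.7 kcal/mol, is higher than that for the cyanomethyl member, -49.0 kcal/mol.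

Does the O8-C2 distance at the transition state go along with the barrier in this pair?

In this pair the lower barrier in electronic energy above the separated molecules at ωB97M-V/def2-TZVP//B3LYP-D3(BJ)/def2-SVP in the gas phase goes with the longer O8-C2 distance at the transition state.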